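`Fc1c(F)c(F)c([N:1]=[N+:6]=[N-:9])c(F)c1F.CO/[CH:3]=[CH:2]/C=O`

The ring of atoms in which the bonds change has five members: N1, N6 and N9 of the azide, and C3 and C2 of the alkene. The reaction as drawn is `Fc1c(F)c(F)c([N:1]=[N+:6]=[N-:9])c(F)c1F.CO/[CH:3]=[CH:2]/C=O>>CO[C@@H:3]1[N:1](c2c(F)c(F)c(F)c(F)c2F)[N:6]=[N:9][C@H:2]1C=O`. As drawn, from left to right, this step is a 1,3-dipolar cycloaddition of an azide to an alkene.

On the left stand two molecules. In one, N1 carries a benzene ring with five fluorine atoms, and N1, N6 and N9 form an open chain with a positive formal charge on N6 and a negative one on N9. In the other, C3 and C2 are joined by a double bond; C3 carries the methoxy group and C2 the aldehyde group.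

On the right stands one molecule with a ring of five atoms, N1, N6, N9, C2 and C3, and no formal charges. Two bonds form, N1-C3 and N9-C2. C3-C2 drops to a single bond, and N1-N6 drops to a single bond. The benzene ring stays on N1, the methoxy group on C3 and the aldehyde group on C2. What stays open is how high the path climbs, where on it the transition state lies, and how far the bond changes have come there.

Energies and bond orders come in from here on. Unless something else is named, barriers are counted from the complex of the two partners and given in electronic energy, in the gas phase, at B3LYP-D3(BJ)/def2-SVP. For the bonds, by bond order is meant the Wiberg bond order in the IAO basis. The pairs to look at are N1 with C3 and N9 with C2. The point at 2% of the stretch of the path in which the bonds change has an electronic energy at B3LYP-D3(BJ)/def2-SVP in the gas phase of 14.0 kcal/mol above the complex of the two partners, with 2.47 Å for N1-C3 (bond order 0.06), 2.64 Å for N9-C2 (0.04).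

How high is the barrier from the complex to the top of the path? The calculation finds a barrier that comes to 23.4 kcal/mol above the complex of the two partners, in electronic energy at B3LYP-D3(BJ)/def2-SVP in the gas phase. Beside it stands a barrier that comes to 26.2 kcal/mol above the complex of the two partners, in electronic energy at ωB97M-V/def2-TZVP//B3LYP-D3(BJ)/def2-SVP in the gas phase.

Where does the transition state lie on the way from the complex to the five-membered ring? The transition state lies at 45% of the stretch of the path in which the bonds change.

How far have the bond changes come at this structure? Judged by how far the bond changes have come at the transition state, 37% on average (under 40% early, over 60% late), the transition state is early; the per cent of the stretch says where it lies on the way, which is another measure. The path has a single stage.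

The same two pairs of atoms, N1 with C3 and N9 with C2, are the ones to look at again. The point at 51% of the stretch of the path in which the bonds change has an electronic energy at B3LYP-D3(BJ)/def2-SVP in the gas phase of 23.1 kcal/mol above the complex of the two partners, with 2.04 Å for N1-C3 (bond order 0.38), 2.07 Å for N9-C2 (0.45). At 51% of that stretch the path is not yet at its end: the energy there lies 31.2 kcal/mol above the minimum at the product end of the path. The calculation gives a reaction energy that comes to -8.1 kcal/mol between the minima at the two ends of the path, in electronic energy at B3LYP-D3(BJ)/def2-SVP in the gas phase. This step's reaction energy is better taken from ωB97M-V/def2-TZVP, which on the same geometries gives -16.2 kcal/mol.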